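In the nitrile oxide `CC(=O)[C:5]#[N+:4][O-:8]` the carbon C5 carries an acetyl group and is triply bonded to N4, which bears the oxide oxygen O8. In the vinyl ether `CC(C)O[CH:9]=[CH2:6]` the carbon C9 carries an isopropoxy group, and C6 is an unsubstituted methylene end. Two new bonds, C5-C6 and O8-C9, close the five-membered ring of `CC(=O)[C:5]1=[N:4][O:8][C@@H:9](OC(C)C)[CH2:6]1`; C6-C9 drops to a single bond.

The forecaster reasoned that the acetyl group pulls electron density out of the dipole and that the isopropoxy group pushes density into the alkene. Such a complementary pair should react over a barrier below that of an unsubstituted pair of the same kind. For the reaction energy the forecaster argued that two pi bonds are traded for two sigma bonds in an unstrained ring, so the step should release a good deal of energy. It reasoned that the conjugation of the new carbon-nitrogen double bond with the acetyl group would partly make up for the lost conjugation of the enol ether.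

The convention comes next: barriers are counted from the separated molecules; unless something else is named they are given in electronic energy, in the gas phase, at ωB97M-V/def2-TZVP//B3LYP-D3(BJ)/def2-SVP. The calculation finds a barrier of 6.8 kcal/mol in electronic energy above the separated molecules at ωB97M-V/def2-TZVP//B3LYP-D3(BJ)/def2-SVP in the gas phase. The blind forecast of 9.0 kcal/mol for the barrier in electronic energy above the separated molecules at ωB97M-V/def2-TZVP//B3LYP-D3(BJ)/def2-SVP in the gas phase came out 2.2 kcal/mol too high. On the energy of the whole step, the blind forecast of -44.0 kcal/mol for the reaction energy in electronic energy between the separate, relaxed molecules of the two sides at ωB97M-V/def2-TZVP//B3LYP-D3(BJ)/def2-SVP in the gas phase came out 14.6 kcal/mol too high.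

The same saddle point can be quoted in other kinds of energy. With the vibrations added, going from electronic energy to electronic energy with zero-point energy at B3LYP-D3(BJ)/def2-SVP in the gas phase moves the barrier, counted from the separated molecules, by 0.2 kcal/mol, which counts as about the same. One kind further, going from electronic energy to enthalpy at B3LYP-D3(BJ)/def2-SVP in the gas phase moves the barrier, counted from the separated molecules, by 0.1 kcal/mol, which counts as about the same. For the harmonic free energy, going from electronic energy to free energy (harmonic, 1 atm) at B3LYP-D3(BJ)/def2-SVP in the gas phase raises the barrier, counted from the separated molecules, by 11.4 kcal/mol. In the treatment of low modes after Grimme the entropy of each vibration lies between that of a harmonic oscillator and that of a free rotor, closer to the rotor the softer the vibration, while zero-point energy and enthalpy stay harmonic. Treated this way, the step has a barrier of 19.7 kcal/mol in free energy (low modes after Grimme, 1 atm) above the separated molecules at ωB97M-V/def2-TZVP//B3LYP-D3(BJ)/def2-SVP in the gas phase. The change of standard state leads to a barrier of 17.8 kcal/mol in free energy (low modes after Grimme, 1 M) above the separated molecules at ωB97M-V/def2-TZVP//B3LYP-D3(BJ)/def2-SVP in the gas phase.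

The other choice is the starting point of the count. From the complex that the two molecules form, the computed value is a barrier of 13.3 kcal/mol in electronic energy above the complex of the two partners at ωB97M-V/def2-TZVP//B3LYP-D3(BJ)/def2-SVP in the gas phase. At the level of the geometry, counted from the complex of the two partners the barrier in electronic energy at B3LYP-D3(BJ)/def2-SVP in the gas phase is 8.0 kcal/mol higher than counted from the separated molecules. Keep basis-set superposition in mind: with a double-zeta basis, partners that sit close use each other's basis functions, so the complex and the saddle point both come out a few kcal/mol too low relative to the separated molecules.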